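I start with what is drawn. `COC(=O)C[C:4]#[N+:7][S-:3]` has a chain of three reacting atoms: C4, N7 and S3. C4 is triple-bonded to N7. N7 carries the positive formal charge and S3 the negative one. On C4 sits a methylene group, and that methylene carries the methyl ester. S3 is bonded to N7 alone. Then comes `c1cc([C:8]#[CH:5])ccn1`. Its reacting atoms are the two alkyne carbons. C8 carries the pyridine ring. C5 carries a hydrogen. So the alkyne has two different ends, and the chain has two different ends as well.

I need two new bonds, and I see two ways to make them. One way joins C4 to C5 and S3 to C8: `COC(=O)C[C:4]#[N+:7][S-:3].c1cc([C:8]#[CH:5])ccn1>>COC(=O)C[c:4]1[n:7][s:3][c:8](-c2ccncc2)[cH:5]1`. I call that the substituted carbon at sulfur path. The other way joins C4 to C8 and S3 to C5: `COC(=O)C[C:4]#[N+:7][S-:3].c1cc([C:8]#[CH:5])ccn1>>COC(=O)C[c:4]1[n:7][s:3][cH:5][c:8]1-c1ccncc1`. I call that the substituted carbon at carbon path. The products are `COC(=O)Cc1cc(-c2ccncc2)sn1` and `COC(=O)Cc1nscc1-c1ccncc1`. Each holds a ring of five atoms. In the one, the pyridine ring stands on the ring carbon next to sulfur. In the other, it stands beside the ring carbon that holds the ester side chain.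

Which end should meet which? A blind forecaster reasoned that S3 would be the soft, electron-rich end. It reasoned that the ester group would drain C4 and make it the electrophilic end. It expected that the highest occupied orbital of the alkyne would have its larger coefficient on C5. The forecaster reasoned that C4 should therefore pair with C5 and leave S3 to close onto C8. It also expected that the other path would put the pyridine ring and the ester-bearing methylene on neighbouring ring atoms, at some cost. The forecaster expected that the substituted carbon at sulfur path would win. The forecaster expected that the gap would be clear but not large.

Now the energies. The level is ωB97M-V/def2-TZVP//B3LYP-D3(BJ)/def2-SVP in the gas phase and the energies are given in electronic energy, unless something else is named; a barrier is counted from the separated molecules. The blind forecast that the substituted carbon at sulfur path would have the lower barrier does not hold: the barrier in electronic energy above the separated molecules at ωB97M-V/def2-TZVP//B3LYP-D3(BJ)/def2-SVP in the gas phase on the substituted carbon at carbon path, 6.5 kcal/mol, is lower than that on the substituted carbon at sulfur path, 9.6 kcal/mol. On the size of the gap, the blind forecast of 2.0 kcal/mol for the gap by which the substituted carbon at sulfur path would lie below the other, both barriers taken in electronic energy above the separated molecules at ωB97M-V/def2-TZVP//B3LYP-D3(BJ)/def2-SVP in the gas phase, came out 5.1 kcal/mol too large.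

I write the result down before I go on. The substituted carbon at carbon path is favoured over the substituted carbon at sulfur path, of the paths computed. In the calculation, the barrier in electronic energy above the separated molecules at ωB97M-V/def2-TZVP//B3LYP-D3(BJ)/def2-SVP in the gas phase of the substituted carbon at carbon path lies 3.1 kcal/mol below that of the substituted carbon at sulfur path. Then I check the method that built the geometries. The barrier in electronic energy above the separated molecules at B3LYP-D3(BJ)/def2-SVP in the gas phase on the substituted carbon at carbon path, 1.4 kcal/mol, is lower than that on the substituted carbon at sulfur path, 3.7 kcal/mol. And the products? The reaction energy in electronic energy between the separate, relaxed molecules of the two sides at ωB97M-V/def2-TZVP//B3LYP-D3(BJ)/def2-SVP in the gas phase on the substituted carbon at sulfur path, -89.5 kcal/mol, and that on the substituted carbon at carbon path, -89.7 kcal/mol, are about the same.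

Next I go to the transition states. For what comes now, the bond orders are of Wiberg's kind, in the IAO basis and the charges are IAO charges, at B3LYP-D3(BJ)/def2-SVP. The transition state is early in both paths. I hold the two new bonds of each path side by side. C4-C5 stands at 20% of its change in bond order at the transition state of the substituted carbon at sulfur path, and S3-C8 stands at 13% of its change in bond order. In turn, C4-C8 stands at 17% of its change in bond order at the transition state of the substituted carbon at carbon path, and S3-C5 stands at 24% of its change in bond order.

I turn to the charges. At the alkyne carbons one saddle point holds C5 with a charge of -0.24 e at the transition state of the substituted carbon at sulfur path, beside C8 with a charge of -0.01 e. The other saddle point holds C5 with a charge of -0.19 e at the transition state of the substituted carbon at carbon path, beside C8 with a charge of -0.09 e. Now the two ends of the chain. The charge on C4 at the transition state of the substituted carbon at sulfur path, 0.11 e, is more negative than that at the transition state of the substituted carbon at carbon path, 0.14 e. The charge on S3 at the transition state of the substituted carbon at carbon path, 0.07 e, is more positive than that at the transition state of the substituted carbon at sulfur path, 0.01 e. Does the charge on S3 at the transition state go along with the barrier here?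

In this pair the lower barrier in electronic energy above the separated molecules at ωB97M-V/def2-TZVP//B3LYP-D3(BJ)/def2-SVP in the gas phase goes with the more positive charge on S3 at the transition state.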